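`F[C:1]1=[C:6](c2ccoc2)[O:2][C:7](=[O:10])[C:9]1=[O:4]`

Let us begin with what sits around the reacting atoms. We have a five-membered ring of C1, C6, O2, C7 and C9. Fluorine stands on C1 and a furan ring stands on C6. O2 is the ring oxygen, and C7 and C9 are neighbouring carbonyl carbons, with C7 carrying O10 and C9 carrying O4. The change we write on the board is `F[C:1]1=[C:6](c2ccoc2)[O:2][C:7](=[O:10])[C:9]1=[O:4]>>[O+:10]#[C-:7].F[C:1]([C:6](c1ccoc1)=[O:2])=[C:9]=[O:4]`. As drawn, from left to right, this step is a loss of carbon monoxide from a furan-2,3-dione to an alpha-oxoketene.

C7 is bonded to O2 on one side and to C9 on the other, so O2-C7 and C7-C9 are the two bonds that break, and C7 leaves with O10 as carbon monoxide. In the open chain that remains, C1-C6 drops to a single bond, while O2-C6 and C9-C1 each rise to a double bond, and in the carbon monoxide C7-O10 rises to a triple bond. The fluorine and the furan ring stay on C1 and C6 throughout the drawn change.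

We locate the saddle point and the minima on both sides at B3LYP-D3(BJ)/def2-SVP, and every other level here is a single point on those structures. How high does the saddle point stand above the reactant? How much does that number differ from one level to another? And how do the separate molecules on the two sides of the equation stand against each other?

What follows is electronic energy at B3LYP-D3(BJ)/def2-SVP in the gas phase, with each barrier counted from the reactant at its lowest located minimum, wherever nothing else is named. Our starting value for the step is a 34.6 kcal/mol barrier in electronic energy above the reactant at its lowest located minimum at B3LYP-D3(BJ)/def2-SVP in the gas phase. The first single point gives a 32.3 kcal/mol barrier in electronic energy above the reactant at its lowest located minimum at ωB97M-V/def2-TZVP//B3LYP-D3(BJ)/def2-SVP in the gas phase. The second single point gives a 33.9 kcal/mol barrier in electronic energy above the reactant at its lowest located minimum at ωB97X-D/6-311+G(d,p)//B3LYP-D3(BJ)/def2-SVP in the gas phase.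

We turn now to the two sides of the equation. The geometry's own level brings a 30.4 kcal/mol reaction energy in electronic energy between the separate, relaxed molecules of the two sides at B3LYP-D3(BJ)/def2-SVP in the gas phase. From the first single point we get a 22.2 kcal/mol reaction energy in electronic energy between the separate, relaxed molecules of the two sides at ωB97M-V/def2-TZVP//B3LYP-D3(BJ)/def2-SVP in the gas phase. From the second we get a 23.9 kcal/mol reaction energy in electronic energy between the separate, relaxed molecules of the two sides at ωB97X-D/6-311+G(d,p)//B3LYP-D3(BJ)/def2-SVP in the gas phase.

Back at the saddle point, we set each single point against the geometry's own level, in the same order. For the first of them, going from B3LYP-D3(BJ)/def2-SVP to ωB97M-V/def2-TZVP//B3LYP-D3(BJ)/def2-SVP, in electronic energy in the gas phase, lowers the barrier, counted from the reactant at its lowest located minimum, by 2.3 kcal/mol. For the second, going from B3LYP-D3(BJ)/def2-SVP to ωB97X-D/6-311+G(d,p)//B3LYP-D3(BJ)/def2-SVP, in electronic energy in the gas phase, moves the barrier, counted from the reactant at its lowest located minimum, by 0.7 kcal/mol: the two values count as about the same.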